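The forecaster saw the structures, the bonds that change, the level and the medium. It saw no number from the calculation. I start from the same place, the reaction as drawn: `[H]/N=[CH:7]/[O:3][CH2:2][C:6]#[N:8]>>[NH:8]=[C:6]=[CH2:2].N=[C:7]=[O:3]`.

I read the reactant. C7 carries H7, O3 and a doubly bonded nitrogen. O3 links C7 to C2, a methylene carbon. C2 carries the cyano group, made of C6 and N8.

Now the changes. N8-H7 forms. C7-H7 breaks. O3-C2 breaks. C7-O3 rises to a double bond. C2-C6 rises to a double bond. C6-N8 drops to a double bond. So C7 and O3 leave in one product, and C2, C6, N8 and H7 leave in the other. At the transition state the reacting atoms H7, C7, O3, C2, C6 and N8 form a ring of six atoms.

What would someone expect from this alone? The forecaster reasoned that all the bond changes belong to one concerted event. It expected H7 to sit roughly midway between C7 and N8. It expected O3-C2 to be well stretched by then. The forecaster judged the cyano nitrogen a poor acceptor of hydrogen. It argued that the lone pair on N8 would point along the axis and not toward the arriving hydrogen. It thought the C7-H7 bond should be fairly strong. It thought the developing carbon-oxygen double bond should help somewhat. So the forecaster expected a high barrier. It guessed values for the forming N8-H7 distance and the breaking O3-C2 distance. The forecaster pictured a central transition state.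

Now the calculation. The path runs in one stage, and the saddle point has a single imaginary frequency of 1027i cm-1. I look at that motion. N8-H7 makes up 48% of the stretching of the three forming and breaking bonds in the imaginary mode; C7-H7 makes up 50% of the stretching of the three forming and breaking bonds in the imaginary mode; O3-C2 makes up 2% of the stretching of the three forming and breaking bonds in the imaginary mode.

I need an energy next. What follows is electronic energy at ωB97M-V/def2-TZVP on geometries from B3LYP-D3(BJ)/def2-SVP in the gas phase wherever nothing else is named, with each barrier counted from the minimum at the reactant end of the path. How high is the climb? The calculation gives a barrier of 67.1 kcal/mol in electronic energy above the minimum at the reactant end of the path at ωB97M-V/def2-TZVP//B3LYP-D3(BJ)/def2-SVP in the gas phase. The blind forecast of 43.0 kcal/mol for the barrier in electronic energy above the minimum at the reactant end of the path at ωB97M-V/def2-TZVP//B3LYP-D3(BJ)/def2-SVP in the gas phase lies 24.1 kcal/mol under the calculated value. Next comes a reaction energy of 0.6 kcal/mol in electronic energy between the minima at the two ends of the path at ωB97M-V/def2-TZVP//B3LYP-D3(BJ)/def2-SVP in the gas phase.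

I turn to the geometry. For the new bond to hydrogen I note N8-H7 at 1.03 Å at the product end of the path, and then N8-H7 at 1.36 Å at the transition state. The forecast of 1.35 Å for N8-H7 is 0.01 Å shorter than the calculated value and counts as a hit. On the other side of H7 I find C7-H7 at 1.11 Å at the reactant end of the path, and then C7-H7 at 1.29 Å at the transition state. The carbon-oxygen bond that breaks is next. Its two values are O3-C2 at 1.41 Å at the reactant end of the path and O3-C2 at 2.02 Å at the transition state. The forecast of 2.00 Å for O3-C2 is 0.02 Å shorter than the calculated value and counts as a hit.

One convention before I go on: by bond order is meant the Wiberg bond order in the IAO basis, by charge the IAO charge, at B3LYP-D3(BJ)/def2-SVP. The three bonds to H7 and to O3 that form or break show an N8-H7 bond order of 0.38 at the transition state, a C7-H7 bond order of 0.51 and an O3-C2 bond order of 0.39. The three bonds that only shift in order carry a C7-O3 bond order of 1.47, a C2-C6 bond order of 1.45 and a C6-N8 bond order of 2.36. The migrating hydrogen carries 0.09 e on H7 at the reactant end of the path, and then 0.15 e on H7 at the transition state.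

How far has each bond come? N8-H7 stands at 46% of its change in bond order. C7-H7 stands at 44% of its change in bond order. O3-C2 stands at 59% of its change in bond order. The three forming and breaking bonds have made 50% of their change in bond order on average, with a synchronicity of 0.91 at the transition state. Now the look of the saddle point. The blind forecast that the transition state would be central holds: this is a central transition state.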